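`CC(C)O[C:3](=[O:10])[CH:2]=[C:5]=[O:7].FC(F)(F)[C:9]#[CH:8]>>CC(C)O[c:3]1[o:10][cH:8][c:9](C(F)(F)F)[c:5](=[O:7])[cH:2]1`

`C[C:3](=[O:10])[CH:2]=[C:5]=[O:7].FC(F)(F)[C:9]#[CH:8]>>C[c:3]1[o:10][cH:8][c:9](C(F)(F)F)[c:5](=[O:7])[cH:2]1`

The two reactions shown share their class: either one, taken from left to right as drawn, is a [4+2] cycloaddition of an alpha-oxoketene with an alkyne to a 4H-pyran-4-one.

Same in the isopropoxy member and the methyl member: the alkyne on the left-hand side, with its triple bond C8-C9, the hydrogen on C8 and the trifluoromethyl group on C9. Beside it stands each member's own alpha-oxoketene. Read its chain from one end: O10 double-bonded to C3, C3 singly bonded to C2, C2 double-bonded to C5, C5 double-bonded to O7. The right-hand side of each reaction is one molecule built around a six-membered ring. Atom by atom, that ring runs O10, C3, C2, C5, C9, C8 and back to O10, with O7 outside it on C5 and the trifluoromethyl group outside it on C9.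

Two bonds form, the same two in both members: O10-C8 and C5-C9. Nothing breaks as drawn: every pair of atoms bonded on the left-hand side is still bonded on the right. Drawn bond types do change, though. O10-C3 drops to a single bond, C2-C5 drops to a single bond, C3-C2 rises to a double bond, and C8-C9 goes from triple to double.

The one group that differs sits on C3, on both sides of each reaction. In the isopropoxy member it is an isopropoxy group, joined to C3 through its own oxygen; in the methyl member it is a methyl group. So the group sits directly on an atom whose bonds change, next to O10, which gains the new bond to C8. C5 is further off, with C2 standing between it and C3.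

Two reaction energies within 1.0 kcal/mol of each other are too close to call; otherwise the more negative one is named as the lower; reactants and products keep the structures optimised at B3LYP-D3(BJ)/def2-SVP, at whichever level their energy is computed; the four reaction energies are electronic energies, computed for the gas phase; a reaction energy is, for both members, the difference between the separate, relaxed molecules of the two sides, left-hand side subtracted from right-hand side.

At B3LYP-D3(BJ)/def2-SVP the isopropoxy member shows a reaction energy of -53.8 kcal/mol, the methyl member one of -68.6 kcal/mol; the two differ by 14.8 kcal/mol, with the methyl member the lower.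

For the reaction energy at B3LYP-D3(BJ)/def2-TZVP the calculation returns -45.4 kcal/mol for the isopropoxy member and -59.5 kcal/mol for the methyl member, so that the methyl member lies 14.1 kcal/mol lower.

Subtracting the isopropoxy member's reaction energy from the methyl member's gives the energy of a formal exchange: the methyl member's reaction forwards, the isopropoxy member's backwards.

From B3LYP-D3(BJ)/def2-SVP to B3LYP-D3(BJ)/def2-TZVP, +8.4 kcal/mol is the shift of the isopropoxy member's reaction energy and +9.1 kcal/mol that of the methyl member's; the difference reads -14.8 kcal/mol at B3LYP-D3(BJ)/def2-SVP and -14.1 kcal/mol at B3LYP-D3(BJ)/def2-TZVP and so changes by 0.7 kcal/mol.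

In this class, where 333 pairs of 229 reactions are counted, a reaction energy shifts by 7.8 kcal/mol in the median, a difference by 0.3 kcal/mol (sizes only); eight in ten differences change by 0.7 kcal/mol at most; for the 217 pairs that can be ranked at B3LYP-D3(BJ)/def2-SVP, the ranking at B3LYP-D3(BJ)/def2-TZVP is the same in 210, reversed in none and too close to call in 7; that count includes this pair.

Given a further pair from this class, estimate the difference at B3LYP-D3(BJ)/def2-TZVP by the one at B3LYP-D3(BJ)/def2-SVP; eight times out of ten the two lie within 0.7 kcal/mol; the lower member stays the lower in 210 of 217 pairs that can be ranked; single reaction energies are shifted at least twice as much, 7.8 kcal/mol against 0.3 kcal/mol in the median; whether either level is right in itself, these counts do not say.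

Held against that rule, this pair's difference changes by 0.7 kcal/mol, within the rule's 0.7 kcal/mol; the ranking is the same both times: the methyl member lies lower at B3LYP-D3(BJ)/def2-SVP and at B3LYP-D3(BJ)/def2-TZVP.

How often such an estimate holds was counted on some computed cases of the class; for further cases it may hold less often.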